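In `C[Si:1](C)(C)[C:3](CC#N)=[O:5]>>C[Si:1](C)(C)[O:5][C:3]CC#N`, Si1-O5 forms. Si1-C3 breaks in the same step.

The step drawn here, read from left to right, is a 1,2-shift of silicon from carbon to oxygen in an acylsilane.

In the reactant `C[Si:1](C)(C)[C:3](=[O:5])CC#N`, C3 is a carbonyl carbon with three neighbours: Si1, O5 through a double bond, and a methylene carbon. That methylene carbon bears a cyano group. Si1 carries three methyl groups besides C3, and together they make a trimethylsilyl group. O5 has C3 as its sole partner in the reactant. In the product `C[Si:1](C)(C)[O:5][C:3]CC#N`, O5 links Si1 and C3, and C3-O5 drops to a single bond. C3 has two neighbours, O5 and the methylene carbon, and as drawn it is a neutral carbene carbon with no hydrogen on it. Reactant and product are isomers, and neither carries a formal charge.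

The barriers told here are electronic energies, all at B3LYP-D3(BJ)/def2-SVP; as its zero a barrier has the reactant at its lowest located minimum; no structure was relaxed in a solvent model: each such model acts on the gas-phase geometries as they are. This step's barrier stands at 39.9 kcal/mol in the gas phase and at 40.3 kcal/mol in a conductor-like polarizable continuum model of acetonitrile, and the shift is +0.4 kcal/mol. With 105 steps of this class counted, the same change of medium shifts the barrier by +1.0 kcal/mol in the median, and by +0.2 kcal/mol to +1.7 kcal/mol in eight of ten; this step is one of the counted; it lies within that span. Should a further step of the class come up, the barrier in the gas phase plus 1.0 kcal/mol serves as the estimate of the one in the conductor-like model of acetonitrile, plus or minus 0.8 kcal/mol, the farthest that the span runs from its median; what the margin covers is the shift's spread among the counted steps, not a model's error; with 0.8 kcal/mol of margin on 1.0 kcal/mol, eight cases of ten share the sign of the shift, while its size runs from +0.2 kcal/mol to +1.7 kcal/mol. Worked through for this step, 39.9 kcal/mol plus 1.0 kcal/mol equals 40.9 kcal/mol; in the conductor-like model of acetonitrile the calculation finds 40.3 kcal/mol, so that 0.6 kcal/mol lies between the two, inside the margin; the barrier in the gas phase, left as it is, lies 0.4 kcal/mol from the value computed in the conductor-like model of acetonitrile: nearer than the rule's estimate.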